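Two things lay before the forecaster: the drawn structures and the list of bonds that change. The numbers of the calculation lay hidden. The step as drawn is `C([N:2](CCC[CH2:5][Br:1])[C@H](C)c1ccc2ncccc2c1)/N=C/c1ccnn1C>>[CH2:5]1[N+:2](CCC1)([C@H](C)c1ccc2c(c1)cccn2)C/N=C/c1n(ncc1)C.[Br-:1]`.

As drawn, the step is a displacement of bromide by an amine of the same chain, which closes a ring.

What do the structures show? In the reactant N2 carries three groups: a carbon bearing a methyl group and a quinoline ring, a methylene arm joined to an imine with a pyrazole ring, and a chain of four carbons whose terminal carbon C5 holds Br1. N2-C5 forms and C5-Br1 breaks. The product holds a five-membered ring and a bromide ion.

How high should the barrier be? The forecaster reasoned that two neutral centres become a cation and an anion, and that this separation of charge in the gas phase should make the barrier costly. It thought that bromide should leave readily and that C5 should be open to attack as a primary carbon. It expected the closing of a five-membered ring to cost little, since only a few rotors would freeze. The forecaster argued that the quinoline and pyrazole groups might disperse the developing charge. The forecaster thought the imine-bearing arm would make N2 less nucleophilic than a simple trialkylamine.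

What should the two changing bonds look like at the saddle point? The forecaster reasoned that C5-Br1 would need a long stretch for the departing bromide to gain enough stabilisation. It thought that N2-C5 should be substantially formed and that it should remain longer than a finished ammonium bond.

What does the calculation say about the energy? OrbMol v2 (a neural network potential) supplied both geometries and energies. Barriers count from the minimum at the start of the path, as gas-phase free energy (1 atm, 298 K, low modes treated after Grimme). For this ring closure the computation finds a barrier of 27.8 kcal/mol. The blind guess of 23.0 kcal/mol for the barrier proved 4.8 kcal/mol too low. Next comes a reaction energy of 2.8 kcal/mol, between the minima at either end, with the products still together as an ion pair. A single starting conformer stands behind the barrier.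

What do the bonds look like at the saddle point? The bond orders are Wiberg values, by GFN2-xTB. The optimised structure carries N2-C5 with a bond order of 0.35 in the transition state and C5-Br1 with a bond order of 0.53.

Now the carbon-bromine bond. The computed structures have a C5-Br1 length of 1.95 Å at the path's reactant end and a C5-Br1 distance of 2.51 Å in the transition state. The guess of 2.52 Å for C5-Br1 ended up 0.01 Å too long.

Now N2-C5, the new bond. Here the structures show N2-C5 at 1.53 Å at the product end of the path and an N2-C5 distance of 2.00 Å in the transition structure. The guess of 2.02 Å for N2-C5 turned out 0.02 Å too long. The potential approximates ωB97M-V in def2-TZVPD. The uphill reaction energy belongs to the gas phase. A polar solvent stabilises the ammonium and bromide ions, and there such a ring closure runs downhill.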